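Which groups stand on or next to the reacting atoms of `[CH:7]#[N+:9][CH2-:5].N#C[C:4]1=[CH:3]C(=O)C=CC1=O>>N#C[C@@:4]12C(=O)C=CC(=O)[C@@H:3]1[CH2:5][N:9]=[CH:7]2`? The step drawn here, read from left to right, is a 1,3-dipolar cycloaddition of a nitrile ylide to an alkene.

Which atoms of the left-hand molecule react? It is a chain of three heavy atoms. C7 carries one hydrogen and a triple bond to N9. N9 bears the formal positive charge and a single bond to C5, and C5 is a methylene end with the formal negative charge. C7 and C5 are the two reacting ends.

What does its partner offer? It is a six-membered ring with two carbonyl groups across from each other and two carbon-carbon double bonds. The reacting double bond joins C4 and C3. C4 bears the cyano group and no hydrogen, and C3 bears one hydrogen. Each of the two is bonded to a ring carbonyl carbon.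

Which bonds are new on the product side? Two bonds form: C7-C4 and C5-C3. No bond is drawn as gone, and C4-C3 drops to a single bond.

What is the product? It is one molecule with no formal charges, in which a five-membered ring of C4, C3, C5, N9 and C7 shares C4-C3 with the six-membered ring. N9 and C7 are joined by a double bond, C5 is a methylene group between C3 and N9, and C4 has four carbon neighbours, the cyano carbon among them.

The energies are electronic, in the gas phase; reaction energies are differences between the separate, relaxed molecules of the two sides; the geometries come from B3LYP-D3(BJ)/def2-SVP and stay the same at both levels.

For this step the calculation gives a reaction energy of -66.1 kcal/mol at M06-2X/def2-TZVP and of -70.2 kcal/mol at ωB97M-V/def2-TZVP: a shift of -4.1 kcal/mol.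

Among the 262 steps counted for this class, shifts run from -4.3 kcal/mol to -3.4 kcal/mol in eight cases of ten, with a median of -3.8 kcal/mol; this step is among those counted and lies inside that span.

As to a further step of the class, the reaction energy at ωB97M-V/def2-TZVP is estimated as the one at M06-2X/def2-TZVP less 3.8 kcal/mol, give or take 0.5 kcal/mol (how far the span above reaches from its median); the margin is on the shift between the two levels alone, not on how accurate either level is.

For this step the rule yields -66.1 kcal/mol less 3.8 kcal/mol, that is -69.9 kcal/mol, where ωB97M-V/def2-TZVP gives -70.2 kcal/mol, a gap of 0.3 kcal/mol, inside the margin.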